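`C[C:2]1=[CH:1]C[N:9]=[C:8]1N`

The bonds to be made and broken all lie among C1, C2, C8 and N9: `C[C:2]1=[CH:1]C[N:9]=[C:8]1N>>C[C:2]1=[C:8](N)[N:9]2C[CH:1]21`. The bonds that change in this step: a carbon-nitrogen bond forms, a carbon-carbon single bond becomes a double bond, a carbon-carbon double bond becomes a single bond and a carbon-nitrogen double bond becomes a single bond; the members of its class, steps that start from one molecule, drawn from a public data set and recomputed here, share this pattern. Of a structure only the changing bonds, and which of them have an atom in common, decide on membership; 9 non-hydrogen atoms is the largest member's size. The reactant, `C[C:2]1=[CH:1]C[N:9]=[C:8]1N`, is a five-membered ring of four carbons and one nitrogen, with two double bonds in it: one between C1 and C2, the other between C8 and N9. C1 carries one hydrogen and is joined to the ring methylene, and that methylene is also joined to N9. C2 carries a methyl group, C8 carries an amino group, and a single bond joins C2 to C8. N9 carries no hydrogen. The new bond C1-N9 forms between the two atoms that flank the methylene. C8-N9 drops to a single bond, C2-C1 drops to a single bond, and C8-C2 rises to a double bond. The product, `C[C:2]1=[C:8](N)[N:9]2C[CH:1]12`, has two rings sharing the new bond: a three-membered ring of C1, N9 and the methylene, and a four-membered ring of C1, C2, C8 and N9. C1 now bears one hydrogen and three ring bonds, and N9 bears three single bonds, all within the rings. Measured from the minimum at the reactant end of the path, the two barriers share one level, B3LYP-D3(BJ)/def2-SVP in the gas phase, which also gave geometries and harmonic frequencies; in this class one molecule passes through the saddle point. Zero-point energy is what a molecule's vibrations keep at absolute zero; a barrier takes in its change from starting point to saddle point. This step has an electronic barrier of 81.6 kcal/mol; with zero-point energy it stands at 79.0 kcal/mol: a correction of -2.6 kcal/mol. Four in five of 212 counted steps of the class show a correction from -2.0 kcal/mol to -0.8 kcal/mol, median -1.3 kcal/mol; this step's correction lies under that range. On a further step of the class take 1.3 kcal/mol off the electronic barrier and keep a margin of 0.7 kcal/mol: that held in at least four of five counted steps. Applied here the rule yields 80.3 kcal/mol, the calculation 79.0 kcal/mol; that leaves 1.3 kcal/mol, which is outside the margin.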